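`FC(F)(F)/[CH:8]=[CH:1]/[CH:5]=[CH2:2].CNC(=O)[CH:4]=[CH2:7]`

Start with the bonds, class. C2-C7 forms and C8-C4 forms; these are the two new bonds that tie the diene `[CH2:2]=[CH:5]/[CH:1]=[CH:8]/C(F)(F)F` to the alkene `[CH2:7]=[CH:4]C(=O)NC`. Within the diene, C2-C5 drops to a single bond and C1-C8 drops to a single bond, while C5-C1 rises to a double bond. In the alkene, C7-C4 drops to a single bond. Written out with its labels the step is `FC(F)(F)/[CH:8]=[CH:1]/[CH:5]=[CH2:2].CNC(=O)[CH:4]=[CH2:7]>>CNC(=O)[C@@H:4]1[C@@H:8](C(F)(F)F)[CH:1]=[CH:5][CH2:2][CH2:7]1`.

What do you get? The product `CNC(=O)[C@H:4]1[CH2:7][CH2:2][CH:5]=[CH:1][C@@H:8]1C(F)(F)F` is a cyclohexene. Look at where the groups end up: C8 carries the trifluoromethyl group, C4 carries the amide group, and the new bond C8-C4 makes these two carbons neighbours. The two methylene ends, C2 and C7, are joined by the other new bond.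

What does the saddle point look like? There the reacting atoms form a ring of six atoms, the diene is s-cis, and the approach is exo.

Now the question you really care about: how high is the barrier? Before any figure, you need the convention: barriers are counted from the separated molecules; unless something else is named they are given in electronic energy, in the gas phase, at B3LYP-D3(BJ)/def2-SVP. This is also the level at which the saddle point and the minima on both sides were optimised; each other level named below is a single point on those structures. For the climb the calculation finds a 7.7 kcal/mol barrier in electronic energy above the separated molecules at B3LYP-D3(BJ)/def2-SVP in the gas phase. And what lies on the far side? The product side comes out with a -48.9 kcal/mol reaction energy in electronic energy between the separate, relaxed molecules of the two sides at B3LYP-D3(BJ)/def2-SVP in the gas phase.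

How firmly does that barrier stand once the level is changed? Keep the functional and change the basis set. To begin, going from B3LYP-D3(BJ)/def2-SVP to B3LYP-D3(BJ)/6-31G(d)//B3LYP-D3(BJ)/def2-SVP, in electronic energy in the gas phase, moves the barrier, counted from the separated molecules, by 0.5 kcal/mol, which counts as about the same. With the triple-zeta basis set, going from B3LYP-D3(BJ)/def2-SVP to B3LYP-D3(BJ)/def2-TZVP//B3LYP-D3(BJ)/def2-SVP, in electronic energy in the gas phase, raises the barrier, counted from the separated molecules, by 6.3 kcal/mol. The reaction energy there is a -39.4 kcal/mol reaction energy in electronic energy between the separate, relaxed molecules of the two sides at B3LYP-D3(BJ)/def2-TZVP//B3LYP-D3(BJ)/def2-SVP in the gas phase.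

Next, go back to the starting basis set and change the functional. Here going from B3LYP-D3(BJ)/def2-SVP to PBE0-D3(BJ)/def2-SVP//B3LYP-D3(BJ)/def2-SVP, in electronic energy in the gas phase, lowers the barrier, counted from the separated molecules, by 1.6 kcal/mol. What about the range-separated one? In that case going from B3LYP-D3(BJ)/def2-SVP to ωB97X-D/def2-SVP//B3LYP-D3(BJ)/def2-SVP, in electronic energy in the gas phase, raises the barrier, counted from the separated molecules, by 4.3 kcal/mol. Change both things at once, and going from B3LYP-D3(BJ)/def2-SVP to ωB97X-D/6-311+G(d,p)//B3LYP-D3(BJ)/def2-SVP, in electronic energy in the gas phase, raises the barrier, counted from the separated molecules, by 8.0 kcal/mol.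

Put all six side by side in your notes: keeping the structures of the saddle point and of the minima on both sides as B3LYP-D3(BJ)/def2-SVP gave them, the barrier in electronic energy above the separated molecules in the gas phase is 7.7 kcal/mol at B3LYP-D3(BJ)/def2-SVP, 7.3 kcal/mol at B3LYP-D3(BJ)/6-31G(d), 14.0 kcal/mol at B3LYP-D3(BJ)/def2-TZVP, 6.2 kcal/mol at PBE0-D3(BJ)/def2-SVP, 15.7 kcal/mol at ωB97X-D/6-311+G(d,p) and 12.0 kcal/mol at ωB97X-D/def2-SVP. Outside that comparison, ωB97M-V/def2-TZVP, which benchmarks usually find more accurate, gives this step a barrier of 16.2 kcal/mol and a reaction energy of -49.2 kcal/mol on the same geometries.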